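`COc1ccc([C:10]2=[CH:11][C@H:7]3[O:5][C:8](=O)[C@:4]2(Cl)[CH:3]=[CH:1]3)cc1`

Look at the reacting atoms and you find a chlorine on C4 and a carbonyl carbon, C8, bonded to it, while C7 carries one hydrogen and the ring oxygen O5: `COc1ccc([C:10]2=[CH:11][C@H:7]3[O:5][C:8](=O)[C@:4]2(Cl)[CH:3]=[CH:1]3)cc1>>O=[C:8]=[O:5].COc1ccc(-[c:10]2[c:4](Cl)[cH:3][cH:1][cH:7][cH:11]2)cc1`. As drawn, from left to right, this step is a retro-Diels-Alder loss of carbon dioxide from the bicyclic adduct of a 2-pyrone and an alkyne. What is the reactant, then? It is a bicycle with two bridgeheads, C4 and C7, joined by three bridges of two atoms each: C3 and C1, carrying a double bond; C10 and C11, carrying another; and C8 with O5, an ester link whose carbonyl oxygen stays on C8. C10 bears a para-methoxyphenyl group, and C4 is bonded to C10 as well as to C3. What do you find on the right? Two molecules. One is carbon dioxide, made of C8, O5 and the carbonyl oxygen. The other holds two benzene rings joined by a single bond: the six carbons C4, C3, C1, C7, C11 and C10 form one of those rings, with the chlorine on C4 and the methoxyphenyl group on its neighbour C10. Which bonds are gone? C4-C8 and C7-O5 break, one at each end of the ester bridge. Which are new? No pair of atoms that stands apart in the reactant is bonded on the product side. O5-C8 rises to a double bond. C4-C3, C4-C10, C1-C7 and C7-C11, single as drawn in the reactant, gain double-bond character in the new ring. C3-C1 and C10-C11, drawn double on the left, are ring bonds of the benzene ring on the right. Both levels are run on one set of geometries, from B3LYP-D3(BJ)/def2-SVP; the energies are electronic, in the gas phase; by reaction energy is meant the difference between the separate, relaxed molecules of the two sides. This step's reaction energy reads -57.4 kcal/mol at B3LYP/def2-SVP and -51.1 kcal/mol at B3LYP-D3(BJ)/def2-SVP: a shift of +6.3 kcal/mol. Within the class, over 367 counted steps, the same change of level shifts the reaction energy by +5.7 kcal/mol in the median, by +5.4 kcal/mol to +6.4 kcal/mol in eight of ten; this step is among those counted and lies inside that span. On a further step of the class, the reaction energy at B3LYP-D3(BJ)/def2-SVP is estimated as the one at B3LYP/def2-SVP plus 5.7 kcal/mol; the margin is 0.7 kcal/mol, as far as that span reaches from the median; what the margin covers is the shift's spread among the counted steps, not the error of either level. For this step the rule yields -57.4 kcal/mol plus 5.7 kcal/mol, that is -51.7 kcal/mol, where B3LYP-D3(BJ)/def2-SVP gives -51.1 kcal/mol; the difference, 0.6 kcal/mol, is inside the margin.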